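`[CH:3]#[N+:9][O-:7].COC(=O)[C:1]#[N:2]`

Student: Which bonds have to be made and broken when these two molecules join?

Tutor: The two bonds to make are C3-N2 and O7-C1, in `[CH:3]#[N+:9][O-:7].COC(=O)[C:1]#[N:2]>>COC(=O)[c:1]1[o:7][n:9][cH:3][n:2]1`. As drawn, from left to right, this step is a 1,3-dipolar cycloaddition of a nitrile oxide to a nitrile. On the left stands the parent nitrile oxide, `[CH:3]#[N+:9][O-:7]`: C3 carries one hydrogen and a triple bond to N9, N9 bears the positive charge, and O7, singly bonded to N9, bears the negative charge. Its partner, `COC(=O)[C:1]#[N:2]`, is methyl cyanoformate: N2 is the end atom of the cyano group, and C1, the cyano carbon, is joined to the carbonyl carbon of the methyl ester. On the right stands one neutral molecule, `COC(=O)[c:1]1[n:2][cH:3][n:9][o:7]1`, an oxadiazole whose ring of five atoms carries the ester group on C1 and the hydrogen on C3. No bond breaks outright: N2-C1 and C3-N9, triple bonds on the left, are double bonds in the product. By reaction energy is meant the difference between the separate, relaxed molecules of the two sides; electronic energies in the gas phase are used throughout; the geometries come from B3LYP-D3(BJ)/def2-SVP and stay the same at both levels. At B3LYP-D3(BJ)/def2-SVP this step's reaction energy is -56.9 kcal/mol; at ωB97M-V/def2-TZVP it is -61.0 kcal/mol: the reaction energy shifts by -4.1 kcal/mol. Within the class, over 66 counted steps, the shift has its median at -4.7 kcal/mol; -5.3 kcal/mol to -3.6 kcal/mol holds eight of ten; among those counted, this step lies inside that span. Given a further step of the class, take 4.7 kcal/mol off its reaction energy at B3LYP-D3(BJ)/def2-SVP to estimate the one at ωB97M-V/def2-TZVP, with a margin of 1.1 kcal/mol, as far as that span reaches from the median; what the margin covers is the shift's spread among the counted steps, not the error of either level. For this step the rule yields -56.9 kcal/mol less 4.7 kcal/mol, that is -61.6 kcal/mol; the value computed at ωB97M-V/def2-TZVP is -61.0 kcal/mol; 0.6 kcal/mol apart, inside the margin.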